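Given `C1CCC(=[S:7])C1.Clc1ccc([C:6](=[O:2])[O:4][OH:9])cc1>>C1CCC(=[S:7]=[O:9])C1.Clc1ccc([C:6]([OH:2])=[O:4])cc1`, the forecaster thought that S7 would attack the outer peroxide oxygen O9. As drawn, from left to right, this step is an oxidation of a thiocarbonyl compound at sulfur to a sulfine (a thiocarbonyl oxide) by a peracid. Partner A is `[S:7]=C1CCCC1`, which bears S7, and partner B is `[O:2]=[C:6]([O:4][OH:9])c1ccc(Cl)cc1`, which bears O2, O4, H9, C6 and O9. Partner A is a five-membered carbon ring, and one ring carbon carries S7 through a double bond. Partner B is a benzene ring with a chlorine at one position and, para to it, C6. That carbon carries the carbonyl oxygen O2 and the peroxide oxygen O4; O4 is joined to O9, and O9 carries H9. In the drawn products, O9 stands on S7 and the former H9 stands on O2. S7-O9 and H9-O2 form, while O9-H9 and O9-O4 break. Around C6 the two oxygens trade places: C6-O2 drops to a single bond and O4-C6 rises to a double bond.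

The forecaster expected S7 to be a strong nucleophile with a polarizable lone pair to offer. It reasoned that the five-membered ring would leave the way to O9 open. The forecaster argued that the chlorine would pull electrons out of the benzene ring and would ease the charge developing on O4 and O2 as the peroxide bond lengthened. Both features should lower the barrier above the complex of the two partners. The forecaster concluded that so strong a nucleophile would bring an early transition state. The forecaster pictured H9 swinging over to O2 in the same motion, so that the leaving group would depart as the neutral acid. The forecaster expected that transfer to trail the motion of the heavy atoms. H9 should therefore still sit on O9, with O9-H9 close to a normal hydroxyl value. The H9-O2 contact should be a close approach of the two atoms and should stop short of a covalent bond.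

The calculation locates a saddle point with a single imaginary frequency of 313i cm-1. Within that mode, S7-O9 makes up 53% of the stretching of the four forming and breaking bonds in the imaginary mode, and O9-O4 makes up 45% of the stretching of the four forming and breaking bonds in the imaginary mode. The two bonds to the hydrogen complete the count: H9-O2 makes up 2% of the stretching of the four forming and breaking bonds in the imaginary mode, and O9-H9 makes up 0% of the stretching of the four forming and breaking bonds in the imaginary mode.

The geometry around the hydrogen comes next. The hydroxyl group of partner B opens the path with an O9-H9 distance of 1.00 Å at the reactant end of the path, and the optimised structure has an O9-H9 distance of 1.00 Å at the transition state. The forecast of 1.03 Å for O9-H9 was 0.03 Å too long, which counts as a hit. Across the gap to the carbonyl oxygen, the saddle point shows an H9-O2 distance of 1.72 Å. The forecast of 1.55 Å for H9-O2 was 0.17 Å too short. The path closes with an H9-O2 distance of 1.01 Å at the product end of the path.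

Now the heavy atoms. The peroxide link starts at an O9-O4 distance of 1.42 Å at the reactant end of the path and reaches an O9-O4 distance of 1.79 Å at the transition state. Sulfur and oxygen stand at an S7-O9 distance of 2.21 Å, and the sulfine has an S7-O9 distance of 1.53 Å at the product end of the path.

How far have the bonds come? For that question, by bond order is meant the Wiberg bond order in the IAO basis, by charge the IAO charge, at B3LYP-D3(BJ)/def2-SVP. The bond order of H9-O2 at the transition state, 0.12, is smaller than that of S7-O9, 0.42, and the bond order of O9-H9 at the transition state, 0.74, is larger than that of O9-O4, 0.54. Around C6 the calculation has an O4-C6 bond order of 1.27 at the transition state and a C6-O2 bond order of 1.59. Measured between the two ends of the path, S7-O9 stands at 34% of its change in bond order, and O9-O4 stands at 44% of its change in bond order. For the hydrogen, H9-O2 stands at 17% of its change in bond order, and O9-H9 stands at 2% of its change in bond order. The four forming and breaking bonds have made 24% of their change in bond order on average. The blind forecast that the transition state would be early holds: this is an early transition state. At the transition state, O9-H9 is less advanced than H9-O2, and at the transition state, H9-O2 is less advanced than O9-O4. Along the path O9-H9 lags behind O9-O4, and along the path H9-O2 and O9-H9 change together.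

Turning to the energies, what follows is free energy (low modes after Grimme, 1 atm) at ωB97M-V/def2-TZVP on geometries from B3LYP-D3(BJ)/def2-SVP in the gas phase wherever nothing else is named, with each barrier counted from the complex of the two partners. The step as a whole comes with a reaction energy in free energy (low modes after Grimme, 1 atm) between the minima at the two ends of the path at ωB97M-V/def2-TZVP//B3LYP-D3(BJ)/def2-SVP in the gas phase that comes to -55.7 kcal/mol. The cost of reaching the saddle point divides between the partners: the electronic distortion energy of partner A at B3LYP-D3(BJ)/def2-SVP in the gas phase, 0.4 kcal/mol, is smaller than that of partner B, 22.4 kcal/mol. Against it stands an electronic interaction energy of -19.3 kcal/mol between the two distorted partners at the transition state at B3LYP-D3(BJ)/def2-SVP in the gas phase. The 0.4 kcal/mol of electronic energy to distort partner A, the 22.4 kcal/mol of electronic energy to distort partner B and the electronic interaction energy of -19.3 kcal/mol between them add up to the barrier of 3.5 kcal/mol in electronic energy above the separated molecules at B3LYP-D3(BJ)/def2-SVP in the gas phase. Counted from the complex, the step has a barrier in free energy (low modes after Grimme, 1 atm) above the complex of the two partners at ωB97M-V/def2-TZVP//B3LYP-D3(BJ)/def2-SVP in the gas phase that comes to 19.8 kcal/mol. The blind forecast of 12.0 kcal/mol for the barrier in free energy (low modes after Grimme, 1 atm) above the complex of the two partners at ωB97M-V/def2-TZVP//B3LYP-D3(BJ)/def2-SVP in the gas phase was 7.8 kcal/mol too low.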